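An oxazole ring shares a carbon-carbon edge with a piperidine ring, and a phenoxymethyl group hangs from the oxazole carbon that lies between its oxygen and its nitrogen. The piperidine nitrogen carries a para-fluorobenzoyl group.

`C[C:1]1(C)c2oc(COc3ccccc3)nc2C[CH2:3][N:6]1[C:5]([c:2]1ccc(F)cc1)=[O:4]`

Beside N6 stand C1, a quaternary carbon with a pair of methyl groups and a bond to the oxazole, and C3, a ring methylene. Outside the ring, N6 bonds to the carbonyl carbon C5, which carries O4 and C2 of the fluorophenyl ring. What happens here is a turn about the carbon-nitrogen bond in a tertiary amide. The axis is C5-N6, and each of its ends holds a pair of unlike groups. The side of O4 is held by C3 in the form it leaves and by C1 in the form it reaches. OrbMol v2 (a neural network potential) supplied both energies and geometries.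

The forecaster read the axis as a partial double bond, held by donation from nitrogen into the carbonyl, and reasoned that turning it broke that donation and left a transition state with a nearly perpendicular amide and a pyramidalised nitrogen. The forecaster then weighed the unequal partners: C3 was a plain methylene and C1 a quaternary centre, while O4 was small and the fluorophenyl group stayed wide even when turned out of the amide plane. In the form it leaves, the forecaster judged, C1 pressed against the aryl ring, which strained and slightly twisted the amide and weakened its donation. In the form it reaches, C1 faced the smaller oxygen and the methylene faced the aryl ring, a more comfortable arrangement, and on that ground the forecaster placed the end below the start. For the barrier the forecaster began from an ordinary tertiary aryl amide, trimmed it for cross-conjugation between the aryl group and the carbonyl, and trimmed it again for a strained ground state and a transition state that relieved much of the crowding. Last, the forecaster reasoned that the axis lost its double-bond character at the transition state and stretched towards a single bond between a carbonyl carbon and an amine nitrogen.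

The calculation now answers the forecast, energies first. Gas-phase electronic energy is meant, counted from the starting minimum. The profile has a saddle point 7.4 kcal/mol above the start and a barrier of 5.1 kcal/mol for the way back. One initial conformer lies behind the barrier. The step ends 2.3 kcal/mol above its start. The guess of 11.0 kcal/mol for the barrier proved 3.6 kcal/mol too high. The forecast of -2.5 kcal/mol for the end minus the start was 4.8 kcal/mol too low. The potential imitates ωB97M-V/def2-TZVPD.

The geometry comes next, starting from the axis. C5-N6 runs from 1.38 Å in the form it leaves to 1.44 Å at the transition state and to 1.39 Å in the form it reaches. The guess for the axis at the transition state, 1.45 Å, ended up 0.01 Å too long. The total of the bond angles around N6 moves from 356° through about 340° at the saddle point to 348°. The torsion angles follow the turn itself, with C3 and C1 each read against O4. In the form it leaves the torsion angle O4-C5-N6-C3 is about 15°, at the saddle point 65°, in the form it reaches about 130°. The dihedral angle O4-C5-N6-C1 runs from about -145° through -66° in the transition state to about -10°. At the saddle point both groups on N6 lean toward O4, one on each face of the carbonyl plane. The carbonyl end of the axis takes part as well. A turn about C5-C2 comes with the motion. In the form it leaves C5-C2 is 1.50 Å, at the transition state 1.49 Å, in the form it reaches 1.50 Å. C5-O4 is 1.21 Å at the saddle point, against 1.22 Å in the form it leaves and 1.21 Å in the form it reaches. The account ends with the path itself. Just one of the two paths over the top was followed.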